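`CO[C:3]1=[C:9](OC)[C@H:4]2CC[C@@H:8]1[C:2]2=[O:7]>>CO[C:3]1=[CH:8]CC[CH:4]=[C:9]1OC.[C-:2]#[O+:7]`

`CO[C:3]1=[C:9](C=O)[C@H:4]2CC[C@@H:8]1[C:2]2=[O:7]>>CO[C:3]1=[CH:8]CC[CH:4]=[C:9]1C=O.[C-:2]#[O+:7]`

As drawn, from left to right, either reaction is a cheletropic loss of carbon monoxide from a cyclic ketone to a diene.

The single change stands on C9: the methoxy member carries a methoxy group there, the formyl member a formyl group. Each molecule is a bicyclic ketone. Its six-membered ring runs C3, C9, C4, two methylene carbons, C8, and the carbonyl carbon C2, double-bonded to O7, spans that ring as a one-atom bridge between C4 and C8. C3 and C9 share the ring's double bond, and C3 carries a methoxy group in both members. In both reactions two bonds break, C4-C2 and C8-C2, and no new bond joins atoms that were apart. C9-C3 drops to a single bond. C4-C9 rises to a double bond, and so does C3-C8; C2-O7 rises to a triple bond. The changed group stands on an atom whose own bonds change, directly bonded to C4, one of the two carbons that part from C2. C2 and O7 leave as carbon monoxide. What stays behind is a six-membered ring with two double bonds, C3 to C8 and C4 to C9: a diene with two neighbouring methoxy groups in the methoxy member, and with a methoxy group on C3 beside a formyl group on C9 in the formyl member.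

All barriers here are electronic energies in the gas phase; two barriers that lie 1.0 kcal/mol or less apart count as too close to call; no structure is optimised anew for either level: the geometries are those of B3LYP-D3(BJ)/def2-SVP; the zero of both barriers is the reactant at its lowest located minimum.

The barriers at M06-2X/def2-TZVP are 35.6 kcal/mol for the methoxy member and 33.8 kcal/mol for the formyl member, a gap of 1.8 kcal/mol with the formyl member as the lower.

The methoxy member comes to a barrier of 38.2 kcal/mol at ωB97M-V/def2-TZVP, the formyl member to one of 36.8 kcal/mol; between the two lies a gap of 1.4 kcal/mol, the formyl member being the lower.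

Set against M06-2X/def2-TZVP, ωB97M-V/def2-TZVP moves the methoxy member's barrier by +2.6 kcal/mol and the formyl member's by +3.0 kcal/mol; taken as the formyl member's barrier less the methoxy member's, the gap is -1.8 kcal/mol at M06-2X/def2-TZVP and -1.4 kcal/mol at ωB97M-V/def2-TZVP, a move of 0.4 kcal/mol.

With 320 pairs of 264 reactions of this class counted, a gap moves by 0.2 kcal/mol in the median where a barrier moves by 2.4 kcal/mol (sizes alone), and by 0.4 kcal/mol or less in eight pairs of ten; counted over the 144 pairs whose gap is called at M06-2X/def2-TZVP: the same order at ωB97M-V/def2-TZVP in 123, the other order in none, too close to call in 21; the count holds this pair too.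

As for a further pair of this class, the gap at ωB97M-V/def2-TZVP is estimated as the gap at M06-2X/def2-TZVP, plus or minus 0.4 kcal/mol in eight cases of ten; the barriers themselves move at least twice as far: 2.4 kcal/mol in the median against 0.2 kcal/mol; what is counted is how the change of level carries through a pair, not the error of either level.

Worked on this pair: a move of 0.4 kcal/mol, within the 0.4 kcal/mol that eight of ten keep; and the order stands: the lower barrier is the formyl member's at M06-2X/def2-TZVP and at ωB97M-V/def2-TZVP.

How often such an estimate holds was counted on some computed cases of the class; for further cases it may hold less often.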